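Let us put the step on the board and read it as drawn: `Clc1ccc([CH:8]=[N+:1]=[N-:5])cc1.C[C:7]#[CH:2]>>C[C:7]1=[CH:2][C@H:8](c2ccc(Cl)cc2)[N:1]=[N:5]1`. C8 carries the chlorophenyl ring and one hydrogen, and it is bonded to N1, which is bonded to the terminal N5. In the other partner, C7 carries the methyl group, C2 carries one hydrogen, and the two share a triple bond.

As drawn, from left to right, this step is a 1,3-dipolar cycloaddition of a diazo compound to an alkyne.

C8-C2 forms and N5-C7 forms, so a five-membered ring closes. C8-N1 drops to a single bond, and C2-C7 drops to a double bond.

How high should the climb be? The forecaster reasoned that the methyl group on C7 should make the alkyne a slightly poorer acceptor. It reasoned that the chlorophenyl ring on C8 should stabilise the diazo reactant by spreading out the dipole. The forecaster judged the addition intrinsically easy, and it expected these two groups to raise the barrier somewhat.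

And where should the step end? The forecaster reasoned that trading the alkyne pi bond and the cumulated dipole for two new single bonds should run strongly downhill. It expected the lost aryl conjugation to hold the release back somewhat.

Now we fix our terms: the level is ωB97M-V/def2-TZVP//B3LYP-D3(BJ)/def2-SVP in the gas phase, the energies are given in electronic energy and a barrier is counted from the separated molecules, unless something else is named. For the saddle point of this step the calculation gives a barrier of 17.5 kcal/mol at ωB97M-V/def2-TZVP//B3LYP-D3(BJ)/def2-SVP in the gas phase, in electronic energy, above the separated molecules. On the height of the climb, the blind forecast of 18.0 kcal/mol for the barrier in electronic energy above the separated molecules at ωB97M-V/def2-TZVP//B3LYP-D3(BJ)/def2-SVP in the gas phase proved 0.5 kcal/mol too high, which counts as a hit.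

But the partners can also meet in a complex at the reactant end of the path, and we can start the count there. That second starting point gives a barrier of 21.0 kcal/mol at ωB97M-V/def2-TZVP//B3LYP-D3(BJ)/def2-SVP in the gas phase, in electronic energy, above the complex of the two partners.

How far apart do the two zeros lie? Counted from the complex of the two partners the barrier in electronic energy at B3LYP-D3(BJ)/def2-SVP in the gas phase is 4.8 kcal/mol higher than counted from the separated molecules. One caution: in a basis of this size each partner borrows the other's basis functions once the two are close, which lowers the complex and the transition state by a few kcal/mol against the separated molecules (basis-set superposition).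

Next we keep the structures and change the method. Level after level on the same structures (the saddle point and the minima on both sides, from B3LYP-D3(BJ)/def2-SVP), the barrier in electronic energy above the separated molecules in the gas phase reads 14.1 kcal/mol at B3LYP-D3(BJ)/def2-SVP, 12.3 kcal/mol at B3LYP-D3(BJ)/6-31G(d), 17.5 kcal/mol at M06-2X/6-311+G(d,p), 15.1 kcal/mol at PBE0-D3(BJ)/def2-TZVP and 17.5 kcal/mol at ωB97M-V/def2-TZVP.

We take the shifts one at a time. First, with B3LYP-D3(BJ)/def2-SVP as the reference, B3LYP-D3(BJ)/6-31G(d)//B3LYP-D3(BJ)/def2-SVP gives a barrier, counted from the separated molecules, that is 1.8 kcal/mol lower, in electronic energy in the gas phase. Next, with B3LYP-D3(BJ)/def2-SVP as the reference, M06-2X/6-311+G(d,p)//B3LYP-D3(BJ)/def2-SVP gives a barrier, counted from the separated molecules, that is 3.4 kcal/mol higher, in electronic energy in the gas phase. Then, with B3LYP-D3(BJ)/def2-SVP as the reference, PBE0-D3(BJ)/def2-TZVP//B3LYP-D3(BJ)/def2-SVP moves the barrier, counted from the separated molecules, by no more than 1.0 kcal/mol, in electronic energy in the gas phase: the two values count as about the same.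

That leaves the far end of the step. The path ends with a -49.3 kcal/mol reaction energy at ωB97M-V/def2-TZVP//B3LYP-D3(BJ)/def2-SVP in the gas phase, in electronic energy, between the minima at the two ends of the path. Next comes a -43.7 kcal/mol reaction energy at B3LYP-D3(BJ)/def2-SVP in the gas phase, in electronic energy, between the minima at the two ends of the path. Then comes a -52.7 kcal/mol reaction energy at ωB97M-V/def2-TZVP//B3LYP-D3(BJ)/def2-SVP in the gas phase, in electronic energy, between the separate, relaxed molecules of the two sides. The blind forecast of -40.0 kcal/mol for the reaction energy in electronic energy between the separate, relaxed molecules of the two sides at ωB97M-V/def2-TZVP//B3LYP-D3(BJ)/def2-SVP in the gas phase proved 12.7 kcal/mol too high.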